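Picture what the forecaster had to work with: the drawn structures, the list of bonds that change, and the question. It had no geometry and no energy from any calculation. Let us look at the same drawing, `CC(N)(C#N)[CH2:4][CH2:9][OH:1]>>[H]/[O+:1]=[C-:9]\[H].CC(N)(C#N)[CH3:4]`. In the reactant `CC(N)(C#N)[CH2:4][CH2:9][OH:1]` the carbon C9 carries the hydroxyl oxygen O1, the hydrogen H9 and the methylene carbon C4. On the product side there are two molecules, `[H]/[C-:9]=[O+:1]\[H]` and `CC([CH3:4])(N)C#N`. What has to change between the two pictures? C9-C4 breaks, C9-H9 breaks, and C4-H9 forms. The three reacting atoms C9, H9 and C4 make a ring of three atoms at the transition state.

How did the forecaster get from there to a barrier? The forecaster reasoned that the back reaction would cost almost nothing. It reasoned that the barrier should therefore be set almost wholly by the energy of the products. The forecaster argued that two strong bonds would be given up for one new bond to hydrogen, and it judged that the divalent carbon fragment would gain only some help from the oxygen lone pair. The forecaster thought that the amino and cyano groups would change little. From all this it expected a very high barrier and a late transition state. For the geometry, the forecaster pictured H9 bridging the two carbons. It expected the new bond to hydrogen to be somewhat stretched, and it expected the carbon-carbon bond to be close to severed.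

The RGD1 data set reports no path followed from this saddle point at a DFT level; it assigned the saddle point to this reaction with a trained classifier. The saddle point and the energies are the set's: electronic energies at B3LYP-D3/TZVP in the gas phase, each side as the set optimised it, each molecule on its own. Ours, at B3LYP-D3(BJ)/def2-SVP on the set's geometries, are the bond orders (Wiberg, IAO basis) and the IAO charges.

Where do the three atoms stand at the saddle point? Take the hydrogen and its new partner to begin with: the optimised structure has a C4-H9 distance of 1.39 Å at the transition state. The forecast of 1.40 Å for C4-H9 was 0.01 Å too long, which counts as a hit. The old partner of the hydrogen comes next, and here C9-H9 at the transition state, 1.22 Å, is shorter than C4-H9, 1.39 Å. Between the two carbons you find a C9-C4 distance of 2.31 Å at the transition state. On that separation, the forecast of 2.25 Å for C9-C4 was 0.06 Å too short, which counts as a hit.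

How high is the saddle point? The climb comes out as a barrier above the reactant that comes to 85.1 kcal/mol. As for its height: the blind forecast of 80.0 kcal/mol for the barrier was 5.1 kcal/mol too low. For the two products you get a reaction energy that comes to 69.7 kcal/mol. The way back has a reverse barrier above the separate products that comes to 15.4 kcal/mol. At this level, that is higher than the forecaster's guess that the back reaction would cost almost nothing.

How far have the bonds come, counted in bond order? For the two bonds to hydrogen, C4-H9 has made 35% of its change in bond order at the transition state, and C9-H9 has made 36% of its change in bond order. For the bond between the carbons, C9-C4 has made 47% of its change in bond order. Over all three, on average the three forming and breaking bonds stand at 39% of their change in bond order. That brings you to the look of the saddle point, where the blind forecast that the transition state would be late does not hold: the transition state is early.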